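The step is `O=c1o[cH:7][cH:5][cH:9][cH:8]1.O=C[C:2](F)=[CH2:1]>>O=C[C@@:2]1(F)[C@@H:7]2OC(=O)[C@@H:8]([CH:9]=[CH:5]2)[CH2:1]1`. As drawn, from left to right, this step is a Diels-Alder reaction of a 2-pyrone with an alkene. Which bonds have to be made and broken here?

Two bonds have to be made, C8-C1 and C7-C2, and none has to be broken. Let us take the molecules one at a time. One reactant is the pyrone, a six-membered ring of five carbons and one oxygen. The ring oxygen is bonded to C7 and to the carbonyl carbon, and the carbonyl carbon is bonded to C8. C5 and C9 link C7 to C8, with C5 on C7 and C9 on C8. Each of these four labelled carbons carries one hydrogen. The other reactant is the alkene, with C1 and C2 joined by a double bond. C1 carries two hydrogens, while C2 carries a fluorine and a formyl group. On the product side, C1-C2 drops to a single bond. In the pyrone part, C5-C7 and C8-C9 each drop to a single bond, and C9-C5 rises to a double bond. The product is one bridged lactone with C7 and C8 as its bridgeheads. Three bridges of two atoms each run between them: the ring oxygen with the carbonyl carbon, C5 with C9, and C2 with C1. The neighbours of C2 in the product are the fluorine, the formyl carbon, C1 and C7.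

The energies are electronic, in the gas phase; both levels are run on one set of geometries, from B3LYP-D3(BJ)/def2-SVP; each reaction energy is taken between the separate, relaxed molecules of the two sides. The reaction energy of this step is -25.2 kcal/mol at M06-2X/def2-TZVP, -28.7 kcal/mol at ωB97M-V/def2-TZVP, a shift of -3.5 kcal/mol. Within the class, over 317 counted steps, shifts run from -4.7 kcal/mol to -3.5 kcal/mol in eight cases of ten, with a median of -4.1 kcal/mol; this step, one of those counted, lies at the upper end of that span. On a further step of the class, take 4.1 kcal/mol off the value at M06-2X/def2-TZVP, and the result estimates that step's reaction energy at ωB97M-V/def2-TZVP, usually to within 0.6 kcal/mol, as far as that span reaches from the median; what the margin covers is the shift's spread among the counted steps, not the error of either level. Worked on this step, -25.2 kcal/mol less 4.1 kcal/mol makes -29.3 kcal/mol; at ωB97M-V/def2-TZVP the calculation gives -28.7 kcal/mol, 0.6 kcal/mol away, inside the margin.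

How often such an estimate holds was counted on some computed cases of the class; for further cases it may hold less often.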